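The bonds to account for in `Brc1ccc([CH2:1][OH:5])cc1.COC[CH:3]=[O:9]>>Brc1ccc([CH:1]=[O:5])cc1.COC[CH2:3][OH:9]` are four: H1-C3 and H5-O9 form, H1-C1 and O5-H5 break. As drawn, from left to right, this step is an uncatalysed transfer of two hydrogens from an alcohol to a carbonyl group. Look at the two partners as a chemist planning the reaction does. On the left, C1 carries the hydroxyl group and sits on a benzene ring with a bromine at the opposite ring position. C3 is the aldehyde carbon of the small partner, with a methoxy group on the neighbouring carbon. H1 leaves a carbon and ends on a carbon; H5 leaves an oxygen and ends on an oxygen. C1-O5 rises to a double bond and C3-O9 drops to a single bond, so the alcohol on the left becomes an aldehyde and the aldehyde becomes an alcohol.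

How high is the saddle point for this exchange? And how far does the answer depend on the level used to get the energy? The saddle point and the minima on both sides were optimised at B3LYP-D3(BJ)/def2-SVP, and each of the other levels here is a single point on those geometries. The level is B3LYP-D3(BJ)/def2-SVP in the gas phase, the energies are given in electronic energy and a barrier is counted from the separated molecules, unless something else is named. The calculation gives a barrier that comes to 12.4 kcal/mol above the separated molecules, in electronic energy at B3LYP-D3(BJ)/def2-SVP in the gas phase. The two sides of the drawing are separated by a reaction energy that comes to -8.2 kcal/mol between the separate, relaxed molecules of the two sides, in electronic energy at B3LYP-D3(BJ)/def2-SVP in the gas phase. Those two figures are the reference for the rest.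

First comes the level with the same basis set and the same functional, minus the dispersion correction. What does the saddle point cost there? The step now has a barrier that comes to 20.2 kcal/mol above the separated molecules, in electronic energy at B3LYP/def2-SVP//B3LYP-D3(BJ)/def2-SVP in the gas phase. Across the whole step there is a reaction energy that comes to -8.6 kcal/mol between the separate, relaxed molecules of the two sides, in electronic energy at B3LYP/def2-SVP//B3LYP-D3(BJ)/def2-SVP in the gas phase. With B3LYP-D3(BJ)/def2-SVP as the reference, B3LYP/def2-SVP//B3LYP-D3(BJ)/def2-SVP gives a barrier, counted from the separated molecules, that is 7.8 kcal/mol higher, in electronic energy in the gas phase.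

Now the basis set is swapped while the corrected functional stays. Here the step has a barrier that comes to 17.6 kcal/mol above the separated molecules, in electronic energy at B3LYP-D3(BJ)/def2-TZVP//B3LYP-D3(BJ)/def2-SVP in the gas phase. Its two sides are separated by a reaction energy that comes to -8.0 kcal/mol between the separate, relaxed molecules of the two sides, in electronic energy at B3LYP-D3(BJ)/def2-TZVP//B3LYP-D3(BJ)/def2-SVP in the gas phase. With B3LYP-D3(BJ)/def2-SVP as the reference, B3LYP-D3(BJ)/def2-TZVP//B3LYP-D3(BJ)/def2-SVP gives a barrier, counted from the separated molecules, that is 5.2 kcal/mol higher, in electronic energy in the gas phase.

With that basis set kept, a different functional comes in. For the alcohol and the aldehyde this level brings a barrier that comes to 14.8 kcal/mol above the separated molecules, in electronic energy at PBE0-D3(BJ)/def2-TZVP//B3LYP-D3(BJ)/def2-SVP in the gas phase. Between the two sides stands a reaction energy that comes to -7.6 kcal/mol between the separate, relaxed molecules of the two sides, in electronic energy at PBE0-D3(BJ)/def2-TZVP//B3LYP-D3(BJ)/def2-SVP in the gas phase. With B3LYP-D3(BJ)/def2-SVP as the reference, PBE0-D3(BJ)/def2-TZVP//B3LYP-D3(BJ)/def2-SVP gives a barrier, counted from the separated molecules, that is 2.4 kcal/mol higher, in electronic energy in the gas phase.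

One level remains, and it differs from the reference in both functional and basis set. What does it give for the same saddle point? The answer is a barrier that comes to 19.4 kcal/mol above the separated molecules, in electronic energy at M06-2X/6-31G(d)//B3LYP-D3(BJ)/def2-SVP in the gas phase. For the two sides it has a reaction energy that comes to -7.8 kcal/mol between the separate, relaxed molecules of the two sides, in electronic energy at M06-2X/6-31G(d)//B3LYP-D3(BJ)/def2-SVP in the gas phase. With B3LYP-D3(BJ)/def2-SVP as the reference, M06-2X/6-31G(d)//B3LYP-D3(BJ)/def2-SVP gives a barrier, counted from the separated molecules, that is 7.0 kcal/mol higher, in electronic energy in the gas phase.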